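`CC(=O)OC[CH2:8][S:9][S@:4](C(C)(C)C)=[O:3]>>CC(=O)OC[CH:8]=[S:9].CC(C)(C)[S:4][OH:3]`

`CCC[CH2:8][S:9][S@:4](C(C)(C)C)=[O:3]>>CCC[CH:8]=[S:9].CC(C)(C)[S:4][OH:3]`

Each of the two reactions drawn here, read from left to right, is a syn elimination of a thiosulfinate over five centres, giving a thiocarbonyl compound and a sulfenic acid.

Both reactions share one reacting core: a methylene carbon C8, which carries the hydrogen H8 and is bonded to the sulfur S9, and S9 is joined to the sulfinyl sulfur S4. S4 bears the oxygen O3 through a double bond and also holds a tert-butyl group. In both reactions the H8-O3 bond forms, and the C8-H8 and S9-S4 bonds break. In the same step C8-S9 rises to a double bond and S4-O3 drops to a single bond. The atoms H8, C8, S9, S4 and O3 make up the ring of five atoms in the transition state. The one group that is changed sits directly on C8, an atom that loses its bond to H8. In the acetoxymethyl member it is an acetoxymethyl group, a methylene linked through oxygen to an acetyl group. In the propyl member it is a straight chain of three carbons. Each member gives a thioaldehyde that keeps its group on C8. The second product is the same sulfenic acid in both reactions, with the tert-butyl group on S4 and the O3-H8 bond on the oxygen of S4.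

The level B3LYP-D3(BJ)/def2-SVP and the gas phase apply to every barrier here; a gap is called only where it is larger than 1.0 kcal/mol; both kinds of energy rest on the geometries computed at B3LYP-D3(BJ)/def2-SVP, and the harmonic frequencies are computed there too; the two barriers have the same kind of zero: the reactant at its lowest located minimum; a zero-point-corrected energy holds the electronic energy and the zero-point energy of the harmonic vibrations.

In electronic energy the barrier is 18.9 kcal/mol for the acetoxymethyl member and 17.2 kcal/mol for the propyl member: the propyl member has the lower barrier, by 1.7 kcal/mol.

For the acetoxymethyl member the barrier in the zero-point-corrected energy is 15.2 kcal/mol, for the propyl member it is 13.7 kcal/mol: the two lie 1.5 kcal/mol apart, and the propyl member has the lower barrier.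

Between electronic energy and the zero-point-corrected energy the two barriers move by -3.7 kcal/mol (the acetoxymethyl member) and -3.5 kcal/mol (the propyl member); taken as the propyl member's barrier less the acetoxymethyl member's, the gap is -1.7 kcal/mol in electronic energy and -1.5 kcal/mol in the zero-point-corrected energy, a move of 0.2 kcal/mol.

For the 79 pairs counted in this class, which 61 reactions make up, by size, the median move is 3.5 kcal/mol for a barrier and 0.1 kcal/mol for a gap, and eight gaps of ten move by 0.2 kcal/mol or less; of the 40 pairs whose gap is called in electronic energy, the order in the zero-point-corrected energy is the same in 38, the reverse in none and too close to call in 2; this pair is one of those counted.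

When a further pair of the class is taken up, the gap in the zero-point-corrected energy is usually found within 0.2 kcal/mol of the gap in electronic energy; a single barrier is another matter: its median move, 3.5 kcal/mol, is at least twice the gap's, 0.1 kcal/mol; these numbers are on the change of the kind of energy alone, not on how true the harmonic treatment is.

Worked on this pair: a move of 0.2 kcal/mol, within the allowance of 0.2 kcal/mol; the order of the two holds, with the propyl member the lower in electronic energy as in the zero-point-corrected energy.

How often such an estimate holds was counted on some computed cases of the class; for further cases it may hold less often.

Oxidised sulfur needs a larger basis than def2-SVP. The electronic barriers are better taken from ωB97M-V/def2-TZVP, which on the same geometries gives 27.5 kcal/mol for the acetoxymethyl member and 27.8 kcal/mol for the propyl member. By those values the two barriers are too close to rank. With zero-point energy, by the same corrections as above, they become 23.8 kcal/mol for the acetoxymethyl member and 24.3 kcal/mol for the propyl member, so there the two barriers are too close to rank.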